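`C[C:7](C)=[CH:3]O.[H]/N=[CH:4]/[NH2:5]`

Two bonds have to be made and one has to be given up. C3-C4 forms between the hydroxyl-bearing carbon of `C[C:7](C)=[CH:3]O` and the central carbon of `[H]/N=[CH:4]/[NH2:5]`. C7-N5 forms between the dimethyl-substituted carbon and the amino nitrogen. N5-C4 breaks, so the amino group leaves the carbon that carried it. C7-C3 drops to a single bond. The outcome is `[H]/N=[CH:4]/[CH:3](O)[C:7](C)(C)[NH2:5]`, in which C3 and C7 stand between C4 and N5. All of this happens in the same step, and at the saddle point the reacting atoms C3, C4, N5 and C7 form a ring of four atoms.

The saddle point and the minima on both sides of it were optimised at B3LYP-D3(BJ)/def2-SVP in the gas phase. Every other level treated in this discussion is a single point on those geometries. How high is the barrier at the geometry's own level? What do the other levels give for it, and by how much does each of them differ from the geometry's own?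

A convention comes ahead of the energies: barriers are counted from the separated molecules; unless something else is named they are given in electronic energy, in the gas phase, at B3LYP-D3(BJ)/def2-SVP. For the optimisation level itself the calculation finds a 44.7 kcal/mol barrier in electronic energy above the separated molecules at B3LYP-D3(BJ)/def2-SVP in the gas phase. The single points with the related level yield a 51.7 kcal/mol barrier in electronic energy above the separated molecules at B3LYP/def2-SVP//B3LYP-D3(BJ)/def2-SVP in the gas phase. The remaining level has another name and another basis set, and its result is a 51.7 kcal/mol barrier in electronic energy above the separated molecules at M06-2X/def2-TZVP//B3LYP-D3(BJ)/def2-SVP in the gas phase.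

The shifts against the geometry's own level come next, in the same order of levels. Going from B3LYP-D3(BJ)/def2-SVP to B3LYP/def2-SVP//B3LYP-D3(BJ)/def2-SVP, in electronic energy in the gas phase, raises the barrier, counted from the separated molecules, by 7.0 kcal/mol. Going from B3LYP-D3(BJ)/def2-SVP to M06-2X/def2-TZVP//B3LYP-D3(BJ)/def2-SVP, in electronic energy in the gas phase, raises the barrier, counted from the separated molecules, by 7.0 kcal/mol.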